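Which bonds have to be broken and which made in `C[Si](C)(C)OC[C@:7]1(F)[N:1]=[N:3]1>>C[Si](C)(C)OC[C:7]F.[N:1]#[N:3]`? C7-N1 and C7-N3 have to break, and no pair of atoms on the left is newly joined on the right. The step drawn here, read from left to right, is a loss of dinitrogen from a diazirine to a carbene.

What do you have on the left? You have one molecule with a three-membered ring of C7, N1 and N3. The two nitrogens are joined by a double bond and carry no other substituent. And what sits at C7 outside the ring? You find a fluorine atom and a methylene carbon. That methylene carbon is bonded to an oxygen, and the oxygen is bonded to a silicon bearing three methyl groups.

Now turn to the right, where you count two separate molecules. What is the small one? It is dinitrogen, made of N1 and N3 alone, and N1-N3 is drawn there as a triple bond. And the large one? It is the carbene, in which C7 has two neighbours, the fluorine atom and the methylene carbon.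

All energies are electronic energies in the gas phase; reaction energies are differences between the separate, relaxed molecules of the two sides; only the level of the energy changes: the geometries are those of B3LYP-D3(BJ)/def2-SVP. The reaction energy of this step is 9.2 kcal/mol at M06-2X/def2-TZVP, 6.5 kcal/mol at ωB97M-V/def2-TZVP; that is a shift of -2.7 kcal/mol. Among the 107 steps counted for this class, the shift has its median at -2.6 kcal/mol; -2.9 kcal/mol to -1.8 kcal/mol holds eight of ten; this step, one of those counted, lies inside that span. Given a further step of the class, the estimate of the reaction energy at ωB97M-V/def2-TZVP is the value at M06-2X/def2-TZVP less 2.6 kcal/mol, give or take 0.8 kcal/mol (how far the span above reaches from its median); that margin is on the change of level alone. Worked on this step, 9.2 kcal/mol less 2.6 kcal/mol makes 6.6 kcal/mol; the calculation at ωB97M-V/def2-TZVP has 6.5 kcal/mol; 0.1 kcal/mol apart, inside the margin.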